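Exam question: how does `C[C@:9]1(C(F)F)[CH2:7][C:5](=O)[O:8]1` go over into `C=C(C)C(F)F` and `O=C=O`, which bonds change on the way, and how high is the barrier?

The reactant holds a four-membered ring with a carbonyl group in it. C9 is the ring carbon that carries a methyl group and a difluoromethyl group, and it is bonded to C7 and O8 as well. C7 is a methylene group between C9 and C5. C5 is the carbonyl carbon, bonded to C7 and to the ring oxygen O8. Read against the products, the drawn structures demand four changes. C7-C5 breaks and C9-O8 breaks. C7-C9 rises to a double bond, which gives the alkene with its methyl and difluoromethyl groups still on C9. O8-C5 rises to a double bond, which gives carbon dioxide.

From the structures alone, the forecaster reasoned that the ring would open in one pericyclic fragmentation. It expected a single transition state and no intermediate on the path. The forecaster thought that positive charge could build on C9 with support from the methyl group. It expected O8 to carry the negative charge of an incipient carboxylate. The difluoromethyl group was expected to work against that cation character and to keep the process from becoming fully stepwise. The forecaster judged that the ring carbon-oxygen bond would be weaker and more polarizable than the carbon-carbon bond next to the carbonyl. The forecaster concluded that C9-O8 would stretch first and that C7-C5 would lag. For the barrier, the forecaster expected a thermal demand brought down by the methyl-bearing C9 and pushed up by the fluorinated group. The forecaster reasoned that the strong release of energy on the way to the products would pull the transition state toward the middle of the path. It concluded that the transition state should be central.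

The path can now be followed in the calculation, where the level is B3LYP-D3(BJ)/def2-SVP in the gas phase and the energies are given in electronic energy, unless something else is named; a barrier is counted from the minimum at the reactant end of the path. The bond orders are of Wiberg's kind, in the IAO basis. In the ring, the two bonds that must break are the ones to watch: 1% into the stretch of the path in which the bonds change, the electronic energy at B3LYP-D3(BJ)/def2-SVP in the gas phase stands at 7.8 kcal/mol above the minimum at the reactant end of the path; C7-C5 is 1.52 Å long (bond order 0.94), C9-O8 is 1.65 Å long (0.80).

The climb ends at the saddle point, and the next thing to ask is where it lies. The transition state comes at 55% of the stretch of the path in which the bonds change. On its position, the blind forecast that the transition state would be central does not hold: judged by how far the bond changes have come, the transition state is late.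

The height of that point is the next question. The calculation gives a 38.3 kcal/mol barrier in electronic energy above the minimum at the reactant end of the path at B3LYP-D3(BJ)/def2-SVP in the gas phase. Beside it stands a 43.2 kcal/mol barrier in electronic energy above the minimum at the reactant end of the path at ωB97M-V/def2-TZVP//B3LYP-D3(BJ)/def2-SVP in the gas phase. The blind forecast of 42.0 kcal/mol for the barrier in electronic energy above the minimum at the reactant end of the path at B3LYP-D3(BJ)/def2-SVP in the gas phase lies 3.7 kcal/mol over the calculated value.

Do the two ring bonds change together or one after the other? The saddle point is the place to compare them. At the transition state, C9-O8 is further along than C7-C5. Over the stretch as a whole, C9-O8 is half changed at 39% of the stretch of the path in which the bonds change, while C7-C5 is half changed at 59% of that stretch. The blind forecast that C9-O8 would change before C7-C5 along the path has the numbers leaning its way: they put C9-O8 ahead, though not by enough on every measure for a firm call.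

The last place to look is the product end of the stretch, at the same two bonds again. There, 99% into the stretch of the path in which the bonds change, the electronic energy at B3LYP-D3(BJ)/def2-SVP in the gas phase stands at 11.7 kcal/mol above the minimum at the reactant end of the path; C7-C5 is 2.25 Å long (bond order 0.08), C9-O8 is 2.38 Å long (0.02). As to the form of the whole path, the blind forecast that the path would run in one stage holds: along the path the bonds change in one stage.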